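As drawn in `CO[C:9]([CH-:8][N+:2](C)=[CH2:4])=[C:7](C)[CH3:1]>>CO/[C:9](=[CH:8]/[N:2](C)[CH3:4])[C:7](C)=[CH2:1]`, the carbon that receives the hydrogen, C4, is a methylene group double-bonded to N2, and the carbon that gives it up, C1, is one of the two methyl groups on C7. H1 is one of the three hydrogens of that methyl group. N2 carries the formal positive charge and a methyl group of its own. Its other neighbour is C8, which carries the formal negative charge and one hydrogen. C8 is bonded to C9, and C9 carries a methoxy group and a double bond to C7. The chain that links the two ends of the transfer therefore runs C1, C7, C9, C8, N2, C4.

The step drawn here, read from left to right, is a [1,6] shift of hydrogen from a methyl group, cis to the dipole on the far carbon of the vinyl group, to the methylene end of a vinyl azomethine ylide, giving an N-methyl-1-aminodiene.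

The product as drawn, `[CH2:1]=[C:7](C)/[C:9](=[CH:8]\[N:2](C)[CH3:4])OC`, has neither formal charge. In it, C4 is a methyl group on a neutral N2, C1 is a terminal methylene group on C7, and the methoxy group is still on C9. One bond forms, H1-C4, and one breaks, H1-C1. The drawing also rewrites the chain between them: C1-C7 rises to a double bond, C9-C8 rises to a double bond, C7-C9 drops to a single bond and N2-C4 drops to a single bond.

The energies along this transfer come from the calculation. Unless something else is named, an energy here is an electronic energy at B3LYP-D3(BJ)/def2-SVP in the gas phase and a barrier is counted from the minimum at the reactant end of the path. By bond order is meant the Wiberg bond order in the IAO basis, by charge the IAO charge.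

In the calculation, with the eye on H1 between C1 and C4, the point at 4% of the stretch of the path in which the bonds change has an electronic energy at B3LYP-D3(BJ)/def2-SVP in the gas phase of 1.6 kcal/mol above the minimum at the reactant end of the path, with 2.12 Å for H1-C4 (bond order 0.06), 1.12 Å for H1-C1 (0.88). Staying with the two bonds to H1, the point at 50% of that stretch has an energy of 5.3 kcal/mol, with 1.65 Å for H1-C4 (bond order 0.23), 1.19 Å for H1-C1 (0.71).

The point at 50% of that stretch is not the path's end: its energy stands 24.4 kcal/mol above the minimum at the product end of the path. For the step, the calculation gives a reaction energy that comes to -19.1 kcal/mol in electronic energy between the minima at the two ends of the path at B3LYP-D3(BJ)/def2-SVP in the gas phase.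

Where does the transition state lie? 58% of the stretch of the path in which the bonds change lies before the transition state. How far have the bond changes come at that saddle point? Judged by how far the bond changes have come at the transition state, 39% on average (under 40% early, over 60% late), the transition state is early; the per cent of the stretch says where it lies on the way, which is another measure. The path has a single stage.

How high is the barrier for moving H1 from C1 to C4? The calculation finds a 6.0 kcal/mol barrier in electronic energy above the minimum at the reactant end of the path at B3LYP-D3(BJ)/def2-SVP in the gas phase, set beside a 10.5 kcal/mol barrier in electronic energy above the minimum at the reactant end of the path at ωB97M-V/def2-TZVP//B3LYP-D3(BJ)/def2-SVP in the gas phase.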